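`CC/[CH:3]=[N+:6](\C)[CH2-:7].CC[C:5]#[C:2]C`

The one change on our board is the group on C5: ethyl in one partner, methylthio in the other. We draw the ethyl member as `CC/[CH:3]=[N+:6](\C)[CH2-:7].CC[C:5]#[C:2]C>>CC[C@H:3]1[N:6](C)[CH2:7][C:2](C)=[C:5]1CC` and the methylthio member as `CC/[CH:3]=[N+:6](\C)[CH2-:7].CS[C:5]#[C:2]C>>CC[C@@H:3]1[N:6](C)[CH2:7][C:2](C)=[C:5]1SC`. Let us read these slowly. The partner `CC/[CH:3]=[N+:6](\C)[CH2-:7]` is the same in both, and C2 carries a methyl group in both. Two bonds form, C3-C5 and C7-C2, and a five-membered ring closes through N6. C3-N6 drops to a single bond. As drawn, C5-C2 goes from a triple bond to a double bond in that ring. Our group stands directly on C5, an atom that gains a bond.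

We have three questions to write up. What happens to the barrier? At the transition state, does the change show at C3-C5, at C7-C2, or at both? What charge sits on C5 in each member?

We take the barrier to begin with, and we agree on one convention: unless something else is named, barriers are counted from the separated molecules and given in electronic energy, in the gas phase, at ωB97M-V/def2-TZVP//B3LYP-D3(BJ)/def2-SVP. With that on the board, going from the ethyl member to the methylthio member lowers the barrier in electronic energy above the separated molecules at ωB97M-V/def2-TZVP//B3LYP-D3(BJ)/def2-SVP in the gas phase by 4.6 kcal/mol, from 0.8 kcal/mol to -3.8 kcal/mol.

Now we look at each member's transition state, with a word on terms as we go there: by bond order is meant the Wiberg bond order in the IAO basis, by charge the IAO charge, at B3LYP-D3(BJ)/def2-SVP. We begin where the group sits, at the new bond to C5. In the calculation, C3-C5 at the transition state of the ethyl member, 2.57 Å, is shorter than that bond at the transition state of the methylthio member, 2.71 Å. At the other end of the ring, and on the remaining carbons, the two members are about the same in the C7-C2 distance, the charge on C3, the charge on C7 and the charge on C2, all at the transition state. Back on C5 itself, the atom that holds the group, the charge on C5 at the transition state of the ethyl member, -0.11 e, is more positive than that at the transition state of the methylthio member, -0.28 e.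

How evenly do the two new bonds come along in each member? For the ethyl member, C7-C2 and C3-C5 are about equally far along at the transition state of the ethyl member, and C7-C2 at the transition state of the ethyl member, 2.52 Å, is shorter than C3-C5, 2.57 Å. Turning to the methylthio member, C7-C2 and C3-C5 are about equally far along at the transition state of the methylthio member, and C7-C2 at the transition state of the methylthio member, 2.54 Å, is shorter than C3-C5, 2.71 Å. Where on the path do the two saddle points stand? The transition state is early in both members.

Where does each path end? We write up the ring products, `CCC1=C(C)CN(C)[C@@H]1CC` and `CC[C@H]1C(SC)=C(C)CN1C`. Between these two, the reaction energy in electronic energy between the separate, relaxed molecules of the two sides at ωB97M-V/def2-TZVP//B3LYP-D3(BJ)/def2-SVP in the gas phase for the methylthio member, -93.3 kcal/mol, is lower than that for the ethyl member, -90.9 kcal/mol.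

One more pair of barriers belongs on the board: the barrier in electronic energy above the separated molecules at B3LYP-D3(BJ)/def2-SVP in the gas phase for the ethyl member, -1.4 kcal/mol, is higher than that for the methylthio member, -6.2 kcal/mol.

How do the barrier and the C3-C5 distance at the transition state go in this pair?

In this pair the lower barrier in electronic energy above the separated molecules at ωB97M-V/def2-TZVP//B3LYP-D3(BJ)/def2-SVP in the gas phase goes with the longer C3-C5 distance at the transition state.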